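The case under discussion is this structure: `[N+](c1c(-n2c(ncc2)C)nc([NH:3][C@H:2]2[CH2:1][CH2:5][C@H:6]([CH2:7][CH2:8]2)[CH3:4])nc1C)([O-])=O`. Start at the methyl group on the pyrimidine ring. The carbon that carries it is bonded to the ring carbon bearing the nitro group, and the next carbon along holds an imidazole ring through a nitrogen of that ring; this imidazole carries its own methyl group on the carbon between its nitrogens. A ring nitrogen follows, and then the pyrimidine carbon bearing N3, an amine nitrogen with a single hydrogen. N3 leads directly to C2 of a cyclohexane ring, where the walk reaches the moving part. No bond forms or breaks: this is a cyclohexane ring passing out of its chair. The ring runs C2-C1-C5-C6-C7-C8 and closes back on C2. Only C2 and C6 carry substituents, N3 and the methyl carbon C4, and these two ring atoms face each other across the ring, while C1, C5, C7 and C8 are bare methylene carbons. OrbMol v2 (a neural network potential) provided both geometries and energies. The drawing fixes the configuration at C2 and C6, yet it leaves several matters open. How do N3 and C4 stand on the chair? Is this chair the lower of the two? What shape does the ring reach, and at what cost? In the chair, N3 on C2 is axial and C4 on C6 is equatorial. Whether this chair is the lower of the two was not computed. A chair stands at the start and a twist-boat at the end. The total pucker of the ring reads 0.58 Å at the saddle point, against 0.56 Å in the chair and 0.79 Å in the twist-boat. Values are gas-phase electronic energy, measured from the first minimum. The ring makes a climb of 12.2 kcal/mol to the saddle point. The path began from one initial conformer. The second minimum sits 5.3 kcal/mol above the first. The potential mimics ωB97M-V in def2-TZVPD. The twist-boat faces 6.9 kcal/mol for the reverse step. The other chair lies beyond this step and was not calculated.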